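`COC(=O)[C:3]([C:5](C1CCC1)=[CH2:7])=[N+:1]=[N-:2]`

C7-N2 is the one bond to be made in `COC(=O)[C:3]([C:5](C1CCC1)=[CH2:7])=[N+:1]=[N-:2]>>COC(=O)[C:3]1=[C:5](C2CCC2)[CH2:7][N:2]=[N:1]1`, and the drawing marks no bond to be broken outright. The step drawn here, read from left to right, is a 1,5-electrocyclisation of a vinyldiazo compound to a 3H-pyrazole. The reactant carries its diazo unit on C3, with N1 bound to C3 and N2 as the terminal nitrogen, and it is drawn with a formal positive charge on N1 and a formal negative charge on N2. C3 also bears the methyl ester group and is joined to C5, the internal carbon of a vinyl unit. C5 carries a cyclobutyl ring and is doubly bonded to C7, the terminal methylene carbon. The open chain therefore runs over five atoms, from N2 through N1, C3 and C5 to C7. In the product `COC(=O)[C:3]1=[C:5](C2CCC2)[CH2:7][N:2]=[N:1]1`, the new C7-N2 bond closes these five atoms into a ring, and the formal charges are gone. C7-C5 drops to a single bond, making C7 a ring methylene, and C3-N1 also drops to a single bond, while C5-C3 rises to a double bond that bears the ester group at C3 and the cyclobutyl ring at C5. Counted from the reactant at its lowest located minimum: electronic energies, gas phase, geometries from B3LYP-D3(BJ)/def2-SVP throughout. At B3LYP/def2-SVP this step's barrier is 26.7 kcal/mol, at B3LYP-D3(BJ)/def2-SVP 26.4 kcal/mol: a move by -0.3 kcal/mol. In its class, 65 steps computed alike, the same change comes to -0.3 kcal/mol in the median and to between -0.7 kcal/mol and -0.1 kcal/mol in eight of ten: this step lies inside that span. In the median the class hardly moves, by -0.3 kcal/mol: what matters is the allowance; for a next step of this class computed alike, add the class's median to its barrier at B3LYP/def2-SVP and allow 0.4 kcal/mol either way for the barrier at B3LYP-D3(BJ)/def2-SVP: the sum lay that near in eight of ten or more of the steps counted. This step itself: 26.7 kcal/mol at B3LYP/def2-SVP against 26.4 kcal/mol at B3LYP-D3(BJ)/def2-SVP, 0.3 kcal/mol apart; with the median added 26.4 kcal/mol, 0.0 kcal/mol apart: within the allowance. This step belongs to the 65 steps counted.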